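The reactant `[O:4]=[CH:6][CH2:3][CH2:9][OH:7]` is a chain of three carbons with an oxygen function at either end. The aldehyde carbon C6 carries the hydrogen H6 and the carbonyl oxygen O4, and it is bonded to the methylene carbon C3. That carbon is joined to a second methylene, C9, which bears the hydroxyl oxygen O7. The products are three small molecules: `[C-]#[O+]`, `C=C` and `O`. Reading the labelled reaction `[CH:6](=[O:4])[CH2:3][CH2:9][OH:7]>>[O+:4]#[C-:6].[CH2:9]=[CH2:3].[OH2:7]` atom by atom tells what must happen. The bond C6-H6 breaks, and O7-H6 forms, so the aldehyde hydrogen ends on the hydroxyl oxygen as part of the water molecule. The bond O7-C9 breaks and releases that water from the chain. The bond C3-C6 breaks and frees the carbonyl unit. What remains between the two methylene carbons, C9-C3, rises to a double bond, and the carbonyl bond C6-O4 rises to a triple bond. At the saddle point, five of the six named atoms form a ring, and one of the changing bonds lies outside it.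

The saddle point and the minima on both sides of it were optimised at B3LYP-D3(BJ)/def2-SVP; every other level enters as a single point on those structures. A case of this kind poses questions that the drawn structures leave open. How high is the barrier for a step in which three bonds break? By how much does that number differ when the same stationary points are evaluated at another level? What is the share of the dispersion term? On the convention, what follows is electronic energy at B3LYP-D3(BJ)/def2-SVP in the gas phase wherever nothing else is named, with each barrier counted from the minimum at the reactant end of the path.

The shifts are taken in turn, beginning with the dispersion term: at B3LYP-D3(BJ)/def2-SVP, in electronic energy, the D3(BJ) dispersion term moves the barrier, counted from the minimum at the reactant end of the path, by 0.3 kcal/mol, which counts as about the same. For the other functional with the other basis set, set against B3LYP-D3(BJ)/def2-SVP, M06-2X/def2-TZVP//B3LYP-D3(BJ)/def2-SVP raises the barrier, counted from the minimum at the reactant end of the path, by 5.4 kcal/mol, both in electronic energy in the gas phase.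

The barriers themselves stand in the same order of levels: with the saddle point and the minima on both sides kept as optimised at B3LYP-D3(BJ)/def2-SVP, the barrier in electronic energy above the minimum at the reactant end of the path in the gas phase comes to 69.5 kcal/mol at B3LYP-D3(BJ)/def2-SVP, 69.8 kcal/mol at B3LYP/def2-SVP and 74.9 kcal/mol at M06-2X/def2-TZVP.

The energy difference between the two ends of the path was evaluated in the same way. The geometry's own level yields a reaction energy of 19.7 kcal/mol in electronic energy between the minima at the two ends of the path at B3LYP-D3(BJ)/def2-SVP in the gas phase. With the dispersion term left out, the result is a reaction energy of 18.3 kcal/mol in electronic energy between the minima at the two ends of the path at B3LYP/def2-SVP//B3LYP-D3(BJ)/def2-SVP in the gas phase. The third evaluation of this one case gives a reaction energy of 15.0 kcal/mol in electronic energy between the minima at the two ends of the path at M06-2X/def2-TZVP//B3LYP-D3(BJ)/def2-SVP in the gas phase.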